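Let us put the step on the board: `CO[CH2:2][C@H:5](C)[O:6][C:3](SC)=[S:7]>>CO/[CH:2]=[CH:5]\C.CS[C:3](=[O:6])[SH:7]`. The forecaster thought of S7 as an internal base reaching across to H2 on C2. The step drawn here, read from left to right, is a Chugaev elimination.

Let us read the drawing slowly. C2 carries the methoxy group and H2, and C5 carries the methyl group and O6. O6 joins C5 to C3, and C3 bears S7 as a thione sulfur along with a methylthio group. On the right stand two neutral molecules: an alkene with the methoxy group on C2 and the methyl group on C5, and a second molecule with the former H2 on S7. H2-S7 forms, while H2-C2 breaks and C5-O6 breaks. C2-C5 rises to a double bond, O6-C3 rises to a double bond, and C3-S7 drops to a single bond. H2, C2, C5, O6, C3 and S7 form a ring of six atoms at the transition state.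

What would the barrier be, seen from these structures alone? The forecaster reasoned that two neutral closed-shell products left no call for a charged intermediate. It expected the barrier to be the cost of stretching two sigma bonds while the pi system reorganizes. The forecaster thought the methyl group on C5 would help carry a partial positive charge there. It expected the methoxy group on C2 to donate into the growing double bond and to pull the barrier down somewhat. The forecaster argued that the soft, large sulfur could take the hydrogen over a long contact. It concluded that the barrier should come out a little under that of the unsubstituted parent. The forecaster expected C5-O6 at the transition state to be stretched beyond its normal length. It expected H2-S7 to be still long there and somewhat longer than a finished bond. The forecaster reasoned that both bonds would be partly formed or broken and that the pi system would be partway reorganized. It concluded that the transition state should sit roughly midway between reactant and products.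

We turn to the calculation, and we want an energy scale on the board. Energies are given in electronic energy at B3LYP-D3(BJ)/def2-TZVP//B3LYP-D3(BJ)/def2-SVP in the gas phase, unless something else is named, and a barrier is counted from the reactant at its lowest located minimum. For the two ends of the step, the calculation has a 7.1 kcal/mol reaction energy in electronic energy between the separate, relaxed molecules of the two sides at B3LYP-D3(BJ)/def2-TZVP//B3LYP-D3(BJ)/def2-SVP in the gas phase. We try the medium next. Going from the gas phase to a conductor-like polarizable continuum model of acetonitrile at B3LYP-D3(BJ)/def2-SVP, in electronic energy, lowers the barrier, counted from the reactant at its lowest located minimum, by 2.5 kcal/mol. Going from the gas phase to a conductor-like polarizable continuum model of toluene at B3LYP-D3(BJ)/def2-SVP, in electronic energy, lowers the barrier, counted from the reactant at its lowest located minimum, by 1.3 kcal/mol. Now we return to the gas phase and walk through the levels. In the calculation, the barrier in electronic energy above the reactant at its lowest located minimum in the gas phase, always with the saddle point and the minima on both sides as optimised at B3LYP-D3(BJ)/def2-SVP, comes to 36.6 kcal/mol at B3LYP-D3(BJ)/def2-SVP, 40.2 kcal/mol at ωB97X-D/6-311+G(d,p), 43.0 kcal/mol at ωB97X-D/def2-SVP, 41.3 kcal/mol at ωB97X-D/def2-TZVP and 34.6 kcal/mol at B3LYP-D3(BJ)/def2-TZVP. The blind forecast of 33.0 kcal/mol for the barrier in electronic energy above the reactant at its lowest located minimum at B3LYP-D3(BJ)/def2-TZVP//B3LYP-D3(BJ)/def2-SVP in the gas phase was 1.6 kcal/mol too low, which counts as a hit.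

Next we go through the geometry one bond at a time, starting with the bond to oxygen. The optimised structure has C5-O6 at 1.46 Å at the reactant end of the path and C5-O6 at 2.15 Å at the transition state. On this stretch, the forecast of 2.05 Å for C5-O6 was 0.10 Å too short, which counts as a hit. We move over to the sulfur end of the ring. The computed path carries H2-S7 at 1.36 Å at the product end of the path and H2-S7 at 1.89 Å at the transition state. The forecast of 1.72 Å for H2-S7 was 0.17 Å too short. We still owe the board the bond that H2 leaves. That bond appears with H2-C2 at 1.11 Å at the reactant end of the path and H2-C2 at 1.22 Å at the transition state. Around it the structure shows an angle H2-C2-C5-O6 of 10° at the transition state.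

How far has each bond come at this point? Bond orders are Wiberg bond orders in the IAO basis and charges are IAO charges, at B3LYP-D3(BJ)/def2-SVP. For the three bonds drawn as forming or breaking, we write down a C5-O6 bond order of 0.25 at the transition state, an H2-S7 bond order of 0.27 and an H2-C2 bond order of 0.63. Next to them go a C2-C5 bond order of 1.25, an O6-C3 bond order of 1.53 and a C3-S7 bond order of 1.29. The ring oxygen carries -0.31 e on O6 at the reactant end of the path and -0.45 e on O6 at the transition state. As for the sequence, along the path C5-O6 changes before H2-C2. Along the path H2-C2 and H2-S7 change together. Along the path the bonds change in one stage. Now we count progress. C5-O6 stands at 71% of its change in bond order at the transition state. Beside it, H2-S7 stands at 29% of its change in bond order, and H2-C2 stands at 33% of its change in bond order. The three forming and breaking bonds have made 44% of their change in bond order on average. The blind forecast that the transition state would be central holds: this is a central transition state.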